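Bonds to make and break in `C[C@@H:8]1[N:9]=[N:2][CH2:7][CH:1]=[C:3]1C1CC1>>C/[CH:8]=[C:3](/C1CC1)[CH:1]=[CH2:7].[N:9]#[N:2]`: C8-N9 and C7-N2 break, and no new sigma bond joins atoms that were apart. The reactant is one six-membered ring, running C8, N9, N2, C7, C1, C3 and back to C8, with two double bonds drawn in it: one between the two nitrogens and one between C1 and C3. Note the groups. C8 sits next to N9, carries a methyl group and one hydrogen, and is the stereocentre. C7 sits next to N2 and is a ring methylene. C1 carries one hydrogen. C3 carries a cyclopropyl group and is bonded to C8. Once both carbon-nitrogen links are gone, the two nitrogens leave as dinitrogen, and N2-N9 becomes a triple bond. The carbon piece opens into a chain: C8-C3 rises to a double bond, C1-C7 rises to a double bond, and C3-C1 drops to a single bond. That chain is a diene, with C7 as its terminal methylene and C8 as an alkene carbon bearing the methyl group.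
Of this reaction's class 42 reactions are computed by us and summarised on a card (the numbers of one class's reactions, counted together); each is, as drawn, a retro-Diels-Alder loss of dinitrogen from a 3,6-dihydropyridazine to a diene; they all start from a 3,6-dihydropyridazine with groups beside nitrogen and on the double bond; for each the path counted is the one that forms the new stereogenic double bond in the (E) form. Measured from the minimum at the reactant end of the path, every barrier here is an electronic energy at ωB97M-V/def2-TZVP//B3LYP-D3(BJ)/def2-SVP in the gas phase. The card's barriers: median 12.5 kcal/mol; eight in ten from 9.9 kcal/mol to 16.7 kcal/mol. Estimating each member by the median of all the others gives a mean absolute error of 2.3 kcal/mol, and 45% of the members come out within two kcal/mol. For this reaction the estimate, the median of the other members, is 12.3 kcal/mol. The barrier that the calculation finds for this reaction is 17.5 kcal/mol. This barrier lies over the upper end of the span in which eight of ten of the card's barriers lie. Estimate and calculation lie 5.2 kcal/mol apart, the estimate too low; on the mean the card errs by 2.3 kcal/mol, so this miss is the larger. For the two breaking bonds the card keeps two counts: one of the shorter and one of the longer in each reaction; at the saddle point, eight of ten of the card's reactions show the shorter breaking bond (C8-N9 here) at 1.66 Å to 1.85 Å; estimate 1.76 Å, calculation 1.85 Å; eight of ten of the card's reactions show the longer breaking bond (C7-N2 here) at 1.85 Å to 1.96 Å; estimate 1.89 Å, calculation 1.88 Å.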